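`c1ccc(N2CC[C:3](=[O+:9][O-:8])[CH2:7]C2)cc1`

A six-membered ring carries a phenyl group on its nitrogen. The ring carbon C3 bears a chain of two oxygens: O9 sits on C3 and is drawn with a plus charge, and O8 sits on O9 and is drawn with a minus charge. Next to C3 in the ring stands C7, a methylene carbon that holds H7 and one other hydrogen. The second neighbour of C7 is a ring methylene group attached to the nitrogen. The reaction as drawn is `c1ccc(N2CC[C:3](=[O+:9][O-:8])[CH2:7]C2)cc1>>c1ccc(N2CC[C:3]([O:9][OH:8])=[CH:7]C2)cc1`.

On the right-hand side, the former H7 sits on O8, and O9 links O8 to C3. Reading the two sides against each other, H7-C7 breaks and H7-O8 forms. C7-C3 rises to a double bond and C3-O9 drops to a single bond. The plus and minus charges are gone on the right. The step drawn here, read from left to right, is a 1,4-shift of a hydrogen from the syn alkyl group of a carbonyl oxide to its end oxygen.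

A synthetic chemist wants one figure for the cost of that move. How high is it? From which point is it counted? And what becomes of it when the same structures go through other methods?

One line of bookkeeping comes ahead of any energy: the setting, unless another is named: electronic energy, ωB97M-V/def2-TZVP//B3LYP-D3(BJ)/def2-SVP, the gas phase, with a barrier measured from the reactant at its lowest located minimum. Moving H7 across costs a 15.3 kcal/mol barrier at ωB97M-V/def2-TZVP//B3LYP-D3(BJ)/def2-SVP in the gas phase, in electronic energy, above the reactant at its lowest located minimum.

Now the starting point. The path has a minimum of its own at the reactant end, and counting from there gives a 15.3 kcal/mol barrier at ωB97M-V/def2-TZVP//B3LYP-D3(BJ)/def2-SVP in the gas phase, in electronic energy, above the minimum at the reactant end of the path.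

Next comes the method. Level after level on the same structures (the saddle point and the minima on both sides, from B3LYP-D3(BJ)/def2-SVP), the barrier in electronic energy above the reactant at its lowest located minimum in the gas phase reads 16.2 kcal/mol at B3LYP-D3(BJ)/def2-SVP, 17.2 kcal/mol at M06-2X/6-31G(d), 16.3 kcal/mol at M06-2X/def2-TZVP, 17.3 kcal/mol at ωB97X-D/def2-TZVP and 15.3 kcal/mol at ωB97M-V/def2-TZVP. Now take these one at a time. Set against B3LYP-D3(BJ)/def2-SVP, M06-2X/6-31G(d)//B3LYP-D3(BJ)/def2-SVP moves the barrier, counted from the reactant at its lowest located minimum, by 1.0 kcal/mol: the two values count as about the same; both barriers are in electronic energy in the gas phase. Set against B3LYP-D3(BJ)/def2-SVP, M06-2X/def2-TZVP//B3LYP-D3(BJ)/def2-SVP moves the barrier, counted from the reactant at its lowest located minimum, by 0.1 kcal/mol: the two values count as about the same; both barriers are in electronic energy in the gas phase. Set against B3LYP-D3(BJ)/def2-SVP, ωB97X-D/def2-TZVP//B3LYP-D3(BJ)/def2-SVP raises the barrier, counted from the reactant at its lowest located minimum, by 1.1 kcal/mol; both barriers are in electronic energy in the gas phase.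

Where does the step lead? It ends at the open-chain hydroperoxide group on the ring alkene, `OOC1=CCN(c2ccccc2)CC1`. The step shows a -20.6 kcal/mol reaction energy at ωB97M-V/def2-TZVP//B3LYP-D3(BJ)/def2-SVP in the gas phase, in electronic energy, between the minima at the two ends of the path. It also shows a -17.1 kcal/mol reaction energy at B3LYP-D3(BJ)/def2-SVP in the gas phase, in electronic energy, between the minima at the two ends of the path.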